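Groups first, in `COc1cccc([CH:6]=[CH2:4])c1.FC(F)(F)[C:7](=[O:3])[O:9][OH:10]>>COc1cccc([C@H:6]2[CH2:4][O:10]2)c1.FC(F)(F)[C:7]([OH:3])=[O:9]`: C6 carries the benzene ring, with a methoxy group meta to the vinyl group, and C4 is a bare methylene end. On the peracid, C7 bears the trifluoromethyl group and the carbonyl oxygen O3, and O9 links C7 to O10, which holds H10.

As drawn, from left to right, this step is an epoxidation of an alkene by a peracid (the Prilezhaev reaction).

Now the bookkeeping. C4-O10 and C6-O10 form, closing the epoxide ring on O10. O10-O9 breaks, O10-H10 breaks and H10-O3 forms. C4-C6 drops to a single bond, C7-O3 drops to a single bond, and O9-C7 rises to a double bond. That leaves the epoxide `COc1cccc([C@H]2CO2)c1` beside the acid `O=C(O)C(F)(F)F`.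

The forecaster reasoned that the trifluoromethyl group on C7 would make this peracid a much stronger oxygen donor. It reasoned that the aryl ring should spread out the positive charge building on C6. The meta methoxy group was thought to give only a small extra push. With both partners activated, the barrier should be low. The forecaster expected a strongly downhill step, because two strong carbon-oxygen bonds would replace a weak peroxide bond. The carboxylic acid should also be very stable.

How high is the climb? The setting, unless another is named: electronic energy, ωB97M-V/def2-TZVP//B3LYP-D3(BJ)/def2-SVP, the gas phase, with a barrier measured from the separated molecules. The calculation gives a 15.7 kcal/mol barrier in electronic energy above the separated molecules at ωB97M-V/def2-TZVP//B3LYP-D3(BJ)/def2-SVP in the gas phase. The blind forecast of 12.0 kcal/mol for the barrier in electronic energy above the separated molecules at ωB97M-V/def2-TZVP//B3LYP-D3(BJ)/def2-SVP in the gas phase lies 3.7 kcal/mol under the calculated value.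

A barrier also depends on the method used to score it. Level after level on the same structures (the saddle point and the minima on both sides, from B3LYP-D3(BJ)/def2-SVP), the barrier in electronic energy above the separated molecules in the gas phase reads 3.7 kcal/mol at B3LYP-D3(BJ)/def2-SVP, 6.8 kcal/mol at B3LYP/6-31G(d), 15.3 kcal/mol at ωB97X-D/def2-TZVP and 15.7 kcal/mol at ωB97M-V/def2-TZVP. Two of those swaps, each counted against the method that made the geometries, deserve a line of their own. For the first of them, in electronic energy in the gas phase, the change from B3LYP-D3(BJ)/def2-SVP to B3LYP/6-31G(d)//B3LYP-D3(BJ)/def2-SVP raises the barrier, counted from the separated molecules, by 3.1 kcal/mol. For the second, in electronic energy in the gas phase, the change from B3LYP-D3(BJ)/def2-SVP to ωB97X-D/def2-TZVP//B3LYP-D3(BJ)/def2-SVP raises the barrier, counted from the separated molecules, by 11.6 kcal/mol.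

Now to where the step leads. The path ends with a reaction energy of -56.9 kcal/mol in electronic energy between the minima at the two ends of the path at ωB97M-V/def2-TZVP//B3LYP-D3(BJ)/def2-SVP in the gas phase. Beside it stands a reaction energy of -55.9 kcal/mol in electronic energy between the minima at the two ends of the path at B3LYP-D3(BJ)/def2-SVP in the gas phase. Then comes a reaction energy of -52.5 kcal/mol in electronic energy between the separate, relaxed molecules of the two sides at ωB97M-V/def2-TZVP//B3LYP-D3(BJ)/def2-SVP in the gas phase. The blind forecast of -52.0 kcal/mol for the reaction energy in electronic energy between the separate, relaxed molecules of the two sides at ωB97M-V/def2-TZVP//B3LYP-D3(BJ)/def2-SVP in the gas phase lies 0.5 kcal/mol over the calculated value and counts as a hit.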